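`CC(=O)O/[CH:1]=[CH:5]/[CH:4]=[CH2:7].CN(C)C(=O)[C:6]#[CH:8]`

At the saddle point the reacting atoms form a ring of six atoms, C1, C5, C4, C7, C8 and C6, in this step: `CC(=O)O/[CH:1]=[CH:5]/[CH:4]=[CH2:7].CN(C)C(=O)[C:6]#[CH:8]>>CC(=O)O[C@@H:1]1[CH:5]=[CH:4][CH2:7][CH:8]=[C:6]1C(=O)N(C)C`. On the diene `[CH2:7]=[CH:4]/[CH:5]=[CH:1]/OC(C)=O`, C1 carries the oxygen of the ester group and C7 is the methylene end. On the alkyne `[CH:8]#[C:6]C(=O)N(C)C`, C6 carries the dimethylamide group and C8 carries a hydrogen. Reading the drawing from left to right, C7-C8 forms and C1-C6 forms, so two new bonds join the two molecules. In the diene chain, C5-C1 drops to a single bond, C7-C4 drops to a single bond and C4-C5 rises to a double bond. C8-C6 starts as the triple bond of the alkyne and ends as a double bond. The product `CC(=O)O[C@@H]1C=CCC=C1C(=O)N(C)C` is a six-membered ring.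

The step drawn here, read from left to right, is a Diels-Alder reaction with an alkyne as the dienophile. Turning an acyl group about its bond to the alkyne carbon can give more than one saddle point, and only one of them is given here, so its barrier is not shown to be the lowest; a check of eight reactions of amide, aldehyde, trifluoromethyl ketone and diester alkynes (b3lyp-d3bj with def2-svp, up to five starts each) found two to four, the two lowest about the same in height on six, close on two.

The saddle point and the minima on both sides were optimised at B3LYP-D3(BJ)/def2-SVP, and every other level here is a single point on those structures. For a synthetic chemist reading such a result, the practical questions are plain. How high is the barrier for this one saddle point, and how far does that number shift when the level changes?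

Energies are given in electronic energy at B3LYP-D3(BJ)/def2-SVP in the gas phase and a barrier is counted from the separated molecules, unless something else is named.

Start with a change of basis set alone. From B3LYP-D3(BJ)/def2-SVP to B3LYP-D3(BJ)/def2-TZVP//B3LYP-D3(BJ)/def2-SVP the barrier, counted from the separated molecules, rises by 4.7 kcal/mol; both barriers are in electronic energy in the gas phase.

Now a change of both functional and basis set. From B3LYP-D3(BJ)/def2-SVP to M06-2X/6-311+G(d,p)//B3LYP-D3(BJ)/def2-SVP the barrier, counted from the separated molecules, rises by 5.3 kcal/mol; both barriers are in electronic energy in the gas phase.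

The last level changes both as well. From B3LYP-D3(BJ)/def2-SVP to ωB97X-D/6-311+G(d,p)//B3LYP-D3(BJ)/def2-SVP the barrier, counted from the separated molecules, rises by 7.7 kcal/mol; both barriers are in electronic energy in the gas phase.

So much for the shifts; now the heights themselves, level by level. Keeping the structures of the saddle point and of the minima on both sides as B3LYP-D3(BJ)/def2-SVP gave them, the barrier in electronic energy above the separated molecules in the gas phase is 8.0 kcal/mol at B3LYP-D3(BJ)/def2-SVP, 12.7 kcal/mol at B3LYP-D3(BJ)/def2-TZVP, 13.3 kcal/mol at M06-2X/6-311+G(d,p) and 15.7 kcal/mol at ωB97X-D/6-311+G(d,p).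

What about the two ends of the path, the starting molecules and the finished ring? For the whole step, the calculation arrives at a reaction energy of -66.2 kcal/mol at B3LYP-D3(BJ)/def2-SVP in the gas phase, in electronic energy, between the separate, relaxed molecules of the two sides. Next in the same order stands a reaction energy of -58.2 kcal/mol at B3LYP-D3(BJ)/def2-TZVP//B3LYP-D3(BJ)/def2-SVP in the gas phase, in electronic energy, between the separate, relaxed molecules of the two sides. Then comes a reaction energy of -64.0 kcal/mol at M06-2X/6-311+G(d,p)//B3LYP-D3(BJ)/def2-SVP in the gas phase, in electronic energy, between the separate, relaxed molecules of the two sides. The last entry is a reaction energy of -66.1 kcal/mol at ωB97X-D/6-311+G(d,p)//B3LYP-D3(BJ)/def2-SVP in the gas phase, in electronic energy, between the separate, relaxed molecules of the two sides.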